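The forecaster thought first of the left-hand molecule, a nitrogen carrying one methyl group and two carbon ends. The step as drawn is `C[N+:3](=[CH2:7])[CH2-:5].Fc1c(F)c(F)c(C[C:1]#[CH:9])c(F)c1F>>C[N:3]1[CH2:7][CH:9]=[C:1](Cc2c(F)c(F)c(F)c(F)c2F)[CH2:5]1`. As drawn, from left to right, this step is a 1,3-dipolar cycloaddition of an azomethine ylide to an alkyne. Partner A is `[CH2:7]=[N+:3]([CH2-:5])C`, which bears N3, C5 and C7, and partner B is `[CH:9]#[C:1]Cc1c(F)c(F)c(F)c(F)c1F`, which bears C1 and C9. In partner A, N3 carries the methyl group and is joined to both C5 and C7, and each of those two carbons is a methylene end. In partner B, C9 is the end of the triple bond and bears a hydrogen, while C1 carries a methylene group, and on that methylene sits a benzene ring with five fluorine atoms. Two bonds form, C7-C9 and C5-C1, and they close a ring of five atoms with N3 in it. The triple bond C9-C1 ends as a double bond in the product, and the double bond C7-N3 ends as a single bond.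

The forecaster reasoned that partner A would hold a high-lying filled orbital and would give electrons into the empty orbital of the alkyne. The forecaster argued that the methylene would insulate the fluorinated ring from the alkyne and that the ring would pull on the empty orbital only mildly. The forecaster judged that partner A would be reactive enough to take on even an unactivated alkyne, and it guessed a figure for the barrier from that. The forecaster reasoned that trading two pi bonds and a charge-separated dipole for two new sigma bonds and a ring would release a great deal of energy. A step so strongly downhill should have an early transition state with both forming bonds still long. The two ends of the alkyne should also differ. The forecaster reasoned that C9 would be the open end and that C1 would lag because of the substituent on it and the negative charge it should carry. The forecaster expected C7-C9 to be the shorter bond at the transition state and C5-C1 the longer one, and it guessed a distance for each.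

How high is the pass between the two partners? Unless something else is named, an energy here is an electronic energy at ωB97M-V/def2-TZVP on geometries from B3LYP-D3(BJ)/def2-SVP in the gas phase and a barrier is counted from the separated molecules. The calculation gives a 2.7 kcal/mol barrier above the complex of the two partners, in electronic energy at ωB97M-V/def2-TZVP//B3LYP-D3(BJ)/def2-SVP in the gas phase. The same saddle point also carries a -1.6 kcal/mol barrier above the separated molecules, in electronic energy at ωB97M-V/def2-TZVP//B3LYP-D3(BJ)/def2-SVP in the gas phase. The blind forecast of 10.0 kcal/mol for the barrier in electronic energy above the separated molecules at ωB97M-V/def2-TZVP//B3LYP-D3(BJ)/def2-SVP in the gas phase turned out 11.6 kcal/mol too high. The separated molecules first bind to a complex that lies 4.3 kcal/mol below them; the saddle point lies above that complex and below the separated molecules: hence the minus sign. For the whole step, from one side of the arrow to the other, the computed figure is a -89.4 kcal/mol reaction energy between the separate, relaxed molecules of the two sides, in electronic energy at ωB97M-V/def2-TZVP//B3LYP-D3(BJ)/def2-SVP in the gas phase.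

What does the top of the pass look like? The optimised structure has a single imaginary frequency of 219i cm-1, and the path has a single stage. One of the two new contacts comes out as a C7-C9 distance of 2.58 Å at the transition state. The forecast of 2.22 Å for C7-C9 turned out 0.36 Å too short. The other contact comes out as a C5-C1 distance of 2.56 Å. The forecast of 2.38 Å for C5-C1 turned out 0.18 Å too short. In the finished ring the two bonds stand at a C7-C9 distance of 1.50 Å at the product end of the path and a C5-C1 distance of 1.51 Å.

What do the two partners pay to reach that shape? Here the bill reads: the electronic distortion energy of partner A at B3LYP-D3(BJ)/def2-SVP in the gas phase, 3.2 kcal/mol, is smaller than that of partner B, 4.7 kcal/mol. Against that bill stands an electronic interaction energy of -11.8 kcal/mol between the two distorted partners at the transition state at B3LYP-D3(BJ)/def2-SVP in the gas phase.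

Next come the orbitals of the two separate partners. The gap from the HOMO of partner A to the LUMO of partner B at B3LYP-D3(BJ)/def2-SVP, 3.1 eV, is smaller than the gap from the HOMO of partner B to the LUMO of partner A at B3LYP-D3(BJ)/def2-SVP, 7.3 eV.

How much has changed in the bonds by the top of the pass? For this question, the charges are IAO charges and the bond orders are of Wiberg's kind, in the IAO basis, at B3LYP-D3(BJ)/def2-SVP. Partner A has given up 0.13 e of charge at the transition state. Among the new bonds, the bond order of C7-C9 at the transition state, 0.18, and that of C5-C1, 0.17, are about the same. The old triple bond stands as C9-C1 with a bond order of 2.68 at the transition state. The two bonds around the nitrogen stand as C7-N3 with a bond order of 1.37 and N3-C5 with a bond order of 1.35. On average the two forming bonds stand at 15% of their change in bond order. The blind forecast that the transition state would be early holds: the saddle point is early.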